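`C[C@@]12C[C@@H]1[O:6][C@@H:2]2[CH3:3]`

Notes to self on the methane loss. Bonds that change as drawn: C3-C2 breaks, C2-H2 breaks, and C3-H2 forms. Written out, the step is `C[C@@]12C[C@@H]1[O:6][C@@H:2]2[CH3:3]>>C[C@@]12C[C@@H]1[O+:6]=[C-:2]2.[CH4:3]`.

Reading the reactant `C[C@@]12C[C@@H]1[O:6][C@@H:2]2[CH3:3]`: C2 is a ring carbon that carries four things, namely the ring oxygen O6, the quaternary ring-fusion carbon, the methyl carbon C3 and the hydrogen H2. Both groups that leave sit on this one carbon. H2 passes from C2 to C3, C3 lets go of C2, and the two go off as methane, `[CH4:3]`. What stays is `C[C@@]12C[C@@H]1[O+:6]=[C-:2]2`, where C2 keeps only two neighbours and is drawn with a negative formal charge next to a positive O6; C2-O6 rises to a double bond as drawn. The bicyclic skeleton, a three-membered carbon ring fused to the oxygen ring, is drawn unchanged on both sides.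

At the saddle point C2, C3 and H2 make up a three-membered ring of reacting atoms, and C2-O6 lies outside that ring.

The saddle point and the minima on both sides of it were optimised at B3LYP-D3(BJ)/def2-SVP. Every other level below is a single point on those structures.

The open questions. How high is the barrier for pulling two groups off one carbon? How far above the reactant does the product pair end up? What does the dispersion term do to the barrier? What does a change of level do to it?

Convention for these notes: what follows is electronic energy at B3LYP-D3(BJ)/def2-SVP in the gas phase wherever nothing else is named, with each barrier counted from the minimum at the reactant end of the path.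

For the climb, the geometry's own level gives a barrier of 87.7 kcal/mol in electronic energy above the minimum at the reactant end of the path at B3LYP-D3(BJ)/def2-SVP in the gas phase. The end of the path is described by a reaction energy in electronic energy between the minima at the two ends of the path at B3LYP-D3(BJ)/def2-SVP in the gas phase that comes to 66.7 kcal/mol.

Next level, with the dispersion term left out. The single points yield a barrier of 87.5 kcal/mol in electronic energy above the minimum at the reactant end of the path at B3LYP/def2-SVP//B3LYP-D3(BJ)/def2-SVP in the gas phase. As for that term itself, at B3LYP-D3(BJ)/def2-SVP, in electronic energy, the D3(BJ) dispersion term moves the barrier, counted from the minimum at the reactant end of the path, by 0.2 kcal/mol, which counts as about the same. For the two ends of the path I note a reaction energy in electronic energy between the minima at the two ends of the path at B3LYP/def2-SVP//B3LYP-D3(BJ)/def2-SVP in the gas phase that comes to 65.1 kcal/mol.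

Then the remaining level. Here the calculation finds a barrier of 92.2 kcal/mol in electronic energy above the minimum at the reactant end of the path at M06-2X/def2-TZVP//B3LYP-D3(BJ)/def2-SVP in the gas phase. The two ends come with a reaction energy in electronic energy between the minima at the two ends of the path at M06-2X/def2-TZVP//B3LYP-D3(BJ)/def2-SVP in the gas phase that comes to 65.4 kcal/mol. For the shift against the geometry's own level, in electronic energy in the gas phase, the change from B3LYP-D3(BJ)/def2-SVP to M06-2X/def2-TZVP//B3LYP-D3(BJ)/def2-SVP raises the barrier, counted from the minimum at the reactant end of the path, by 4.5 kcal/mol.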